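Bonds to break and make in `O=[N+]([O-])[C:4]1=[C:8](Cl)[CH2:3][N:7]=[N:6][CH2:9]1>>O=[N+]([O-])[C:4]([C:8](Cl)=[CH2:3])=[CH2:9].[N:7]#[N:6]`: C3-N7 and C9-N6 go, while C3-C8, C4-C9 and N6-N7 each take on an extra bond.

The step drawn here, read from left to right, is a retro-Diels-Alder loss of dinitrogen from a 3,6-dihydropyridazine to a diene.

The reactant is one neutral molecule built on a six-membered ring, which reads C4, C8, C3, N7, N6, C9 and back to C4. Two ring bonds are drawn double: C8-C4 between the two carbons and N6-N7 between the two nitrogens. The two nitrogens stand next to each other and carry no substituent. C3 and C9 are methylene carbons, each with two hydrogens, and they link the nitrogen pair to the carbon pair: C3 joins N7 to C8, and C9 joins N6 to C4. Both substituents are on the ring's carbon-carbon double bond. C4 bears the nitro group, drawn with a formal plus on its nitrogen and a formal minus on one oxygen, and C8 bears a chlorine. The two ends of the ring therefore differ: the C3 side leads to the chlorine carbon, and the C9 side leads to the nitro carbon.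

Two bonds break, C3-N7 and C9-N6, and the ring opens at both. The N6-N7 pair leaves as dinitrogen, its double bond now drawn triple. C3-C8 rises to a double bond, C4-C9 rises to a double bond, and C8-C4 drops to a single bond. The new open-chain molecule has methylene ends at C3 and C9, with the chlorine on C8 and the nitro group on C4.

Counted from the reactant at its lowest located minimum: electronic energies, gas phase, geometries from B3LYP-D3(BJ)/def2-SVP throughout.

At B3LYP/def2-SVP this step's barrier is 9.9 kcal/mol, at B3LYP-D3(BJ)/def2-SVP 9.7 kcal/mol: a move by -0.2 kcal/mol.

Of its class 326 steps are computed alike: for them that move has a median of -0.2 kcal/mol, and eight of ten lie between -0.8 kcal/mol and +0.4 kcal/mol: this step lies inside that span.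

Between B3LYP/def2-SVP and B3LYP-D3(BJ)/def2-SVP the class's median move is small, -0.2 kcal/mol: on a next step of this class computed alike it is the allowance that counts: 0.6 kcal/mol around the barrier at B3LYP/def2-SVP with the median added, as in eight of ten or more of these steps.

Held against this step: the sum, 9.7 kcal/mol, lies 0.0 kcal/mol from the barrier at B3LYP-D3(BJ)/def2-SVP, 9.7 kcal/mol: inside the allowance.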